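Two bonds to settle in `C[Si](C)(C)O[CH2:5][C:7][N:8](C)C>>C[Si](C)(C)O/[CH:5]=[CH:7]\[N:8](C)C`: H5-C5 breaks and H5-C7 forms. As drawn, from left to right, this step is a 1,2-shift of hydrogen in a singlet carbene. I read the neighbours next. C5 carries H5, a second hydrogen and an oxygen with a trimethylsilyl group on it. C7 is bonded only to C5 and N8, and N8 has two methyl groups. C5 keeps its oxygen and its second hydrogen in the product. C5-C7 rises to a double bond in this step.

The open questions come one at a time. How long are the two bonds to H5 at the saddle point? I take my two reference lengths now: H5-C5 measuring 1.11 Å at the reactant end of the path and H5-C7 measuring 1.09 Å at the product end of the path. Now the saddle point itself. The optimised structure has 1.34 Å for H5-C7 and 1.35 Å for H5-C5 at the transition state. It also has a single imaginary frequency of 1347i cm-1.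

Bond orders next. Here the bond orders are of Wiberg's kind, in the IAO basis and the charges are IAO charges, at B3LYP-D3(BJ)/def2-SVP. The two bonds to H5 show an H5-C7 bond order of 0.43 at the transition state and an H5-C5 bond order of 0.45. How much of each change is done? H5-C7 stands at 45% of its change in bond order. H5-C5 stands at 51% of its change in bond order. What of the bonds from C7 to its other neighbours? I find a C5-C7 bond order of 1.40 and an N8-C7 bond order of 1.34.

Where on the path does all this stand? This is a central transition state. Along the path the bonds change in one stage.

What charge does H5 carry as it crosses? I put a charge of 0.14 e on H5 at the reactant end of the path beside a charge of 0.18 e on H5 at the transition state. And C7, the carbon that takes it up? I set a charge of -0.21 e on C7 at the reactant end of the path beside a charge of -0.25 e on C7 at the transition state.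

I commit to that geometry and turn to the energy. Unless something else is named, an energy here is an electronic energy at ωB97M-V/def2-TZVP on geometries from B3LYP-D3(BJ)/def2-SVP in the gas phase, and a barrier is counted from the minimum at the reactant end of the path. The climb comes out as a 24.5 kcal/mol barrier in electronic energy above the minimum at the reactant end of the path at ωB97M-V/def2-TZVP//B3LYP-D3(BJ)/def2-SVP in the gas phase. Where does the step end? The calculation places it at a -30.6 kcal/mol reaction energy in electronic energy between the minima at the two ends of the path at ωB97M-V/def2-TZVP//B3LYP-D3(BJ)/def2-SVP in the gas phase.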